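Look first at what is drawn. In `C=C/[CH:9]=[N+:6](/C)[O-:2]` you see a vinyl group on C9, and C9 is double-bonded to N6. N6 carries a methyl group and the oxygen O2, with a formal positive charge on nitrogen and a formal negative charge on oxygen. In `C[C:1]#[C:4]Br` a triple bond joins C1 and C4, with a methyl group on C1 and bromine on C4.

What can these two molecules do? C9 and O2 each bond to one alkyne carbon, so a five-membered ring closes with N6 inside it. Two bonds form on either route, C9-N6 drops to a single bond, and the C1-C4 triple bond becomes a double bond. The fork lies in which alkyne carbon goes where. The bromo-bearing carbon at oxygen path ends in `C=C[C@@H:9]1[C:1](C)=[C:4](Br)[O:2][N:6]1C`. There C9-C1 and O2-C4 form. The bromo-bearing carbon at carbon path ends in `C=C[C@@H:9]1[C:4](Br)=[C:1](C)[O:2][N:6]1C`. There C9-C4 and O2-C1 form.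

What should you expect from the structures alone? The forecaster thought that O2 would act as the nucleophilic end and seek the alkyne carbon with the larger share of the empty orbital. The forecaster reasoned that lone pairs on bromine would push that share away from C4 and onto C1, which is probably mistaken, as such donation usually shifts the filled orbital towards the far carbon and the empty one towards the carbon that bears the donor. The forecaster expected that O2 would bond to C1 and C9 to C4. It reasoned that the large bromine beside C9 would pull the other way. The forecaster judged that orbital matching should count for more, and that the size of bromine would cancel part of that preference. The forecaster expected that the bromo-bearing carbon at carbon path would have the lower barrier, and that the bromine would trim the gap between the two barriers.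

What follows is electronic energy at ωB97M-V/def2-TZVP on geometries from B3LYP-D3(BJ)/def2-SVP in the gas phase wherever nothing else is named, with each barrier counted from the separated molecules. The order of the two paths: the blind forecast that the bromo-bearing carbon at carbon path would have the lower barrier holds: the barrier in electronic energy above the separated molecules at ωB97M-V/def2-TZVP//B3LYP-D3(BJ)/def2-SVP in the gas phase on the bromo-bearing carbon at oxygen path, 15.3 kcal/mol, is higher than that on the bromo-bearing carbon at carbon path, 13.2 kcal/mol. The blind forecast of 1.5 kcal/mol for the gap by which the bromo-bearing carbon at carbon path would lie below the other, both barriers taken in electronic energy above the separated molecules at ωB97M-V/def2-TZVP//B3LYP-D3(BJ)/def2-SVP in the gas phase, came out 0.6 kcal/mol too small, which counts as a hit.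

Now walk with me to each saddle point. By bond order is meant the Wiberg bond order in the IAO basis, by charge the IAO charge, at B3LYP-D3(BJ)/def2-SVP. Start with the route that puts the bromo-bearing carbon at oxygen. Its optimised structure has 2.31 Å for C9-C1 and 2.02 Å for O2-C4 at the transition state of the bromo-bearing carbon at oxygen path. At the transition state of the bromo-bearing carbon at oxygen path, O2-C4 and C9-C1 are about equally far along. Now turn to the rival route. The calculation finds 2.24 Å for C9-C4 and 2.10 Å for O2-C1 at the transition state of the bromo-bearing carbon at carbon path. C9-C4 and O2-C1 are about equally far along at the transition state of the bromo-bearing carbon at carbon path. And where on the path do these saddle points sit? The transition state is early in both paths.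

Set the two barriers side by side, and you have the verdict. The barrier in electronic energy above the separated molecules at ωB97M-V/def2-TZVP//B3LYP-D3(BJ)/def2-SVP in the gas phase of the bromo-bearing carbon at oxygen path lies 2.1 kcal/mol above that of the bromo-bearing carbon at carbon path. The bromo-bearing carbon at carbon path is favoured over the bromo-bearing carbon at oxygen path, of the paths computed.

Where do the two saddle points part? Begin with the charges. At the vinyl-bearing carbon, the charge on C9 at the transition state of the bromo-bearing carbon at carbon path, -0.02 e, and that at the transition state of the bromo-bearing carbon at oxygen path, -0.03 e, are about the same. At the oxygen, the charge on O2 at the transition state of the bromo-bearing carbon at oxygen path, -0.40 e, is more positive than that at the transition state of the bromo-bearing carbon at carbon path, -0.43 e. Then take the alkyne carbons, path by path. The calculation has C4 with a charge of -0.26 e at the transition state of the bromo-bearing carbon at carbon path and C1 with a charge of 0.03 e. The rival route carries C1 with a charge of -0.10 e at the transition state of the bromo-bearing carbon at oxygen path and C4 with a charge of -0.13 e.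

What about the two ring products? The reaction energy in electronic energy between the separate, relaxed molecules of the two sides at ωB97M-V/def2-TZVP//B3LYP-D3(BJ)/def2-SVP in the gas phase on the bromo-bearing carbon at carbon path, -51.4 kcal/mol, is lower than that on the bromo-bearing carbon at oxygen path, -48.4 kcal/mol. Finally, you can read the barriers at the level of the geometries: the barrier in electronic energy above the separated molecules at B3LYP-D3(BJ)/def2-SVP in the gas phase on the bromo-bearing carbon at oxygen path, 11.5 kcal/mol, is higher than that on the bromo-bearing carbon at carbon path, 9.4 kcal/mol.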